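`C1CC1[N+:3](=[CH2:7])[O-:1].C/[CH:2]=[N:6]/C`

Five atoms make the ring, and I walk around it: C7, N3, O1, N6, C2, and back to C7. I write the whole step down: `C1CC1[N+:3](=[CH2:7])[O-:1].C/[CH:2]=[N:6]/C>>C[C@@H:2]1[CH2:7][N:3](C2CC2)[O:1][N:6]1C`. On the left, C7 is a methylene end, double-bonded to N3. N3 carries the positive formal charge and a cyclopropyl ring. O1 sits on N3 and carries the negative formal charge. The other partner is an imine. Its carbon, C2, bears a methyl group, and its nitrogen, N6, bears another.

Now I read off what must change. C7-C2 forms. O1-N6 forms. C7-N3 drops to a single bond. C2-N6 drops to a single bond. On the right, the ring is closed and both formal charges are gone. The step drawn here, read from left to right, is a 1,3-dipolar cycloaddition of a nitrone to an imine. This way round is computed here as a rival to the other one; whether partners of these two kinds take it in an experiment is not said here. The transition state has the endo shape.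

So there is one saddle point, and I want its height. Which number do I call the barrier? From which point do I count it? What happens to it when I change the method? What happens when I surround the molecules with a continuum? Where does the path end?

I fix my convention: what follows is electronic energy at ωB97M-V/def2-TZVP on geometries from B3LYP-D3(BJ)/def2-SVP in the gas phase wherever nothing else is named, with each barrier counted from the separated molecules. On that count, the step has a barrier in electronic energy above the separated molecules at ωB97M-V/def2-TZVP//B3LYP-D3(BJ)/def2-SVP in the gas phase that comes to 23.4 kcal/mol.

The partners also meet in a complex, the minimum at the reactant end of the path. That minimum is a starting point of its own. From it, the same saddle point carries a barrier in electronic energy above the complex of the two partners at ωB97M-V/def2-TZVP//B3LYP-D3(BJ)/def2-SVP in the gas phase that comes to 28.0 kcal/mol.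

How far apart do the two zeros lie on the level of the geometries? Counted from the complex of the two partners the barrier in electronic energy at B3LYP-D3(BJ)/def2-SVP in the gas phase is 6.9 kcal/mol higher than counted from the separated molecules. One caution: in a basis of this size each partner borrows the other's basis functions once the two are close, which lowers the complex and the transition state by a few kcal/mol against the separated molecules (basis-set superposition).

Now I return to the separated molecules, hold the geometries still and swap the method. On the geometries optimised at B3LYP-D3(BJ)/def2-SVP, the saddle point's and those of the minima on both sides, the barrier in electronic energy above the separated molecules in the gas phase comes to 16.5 kcal/mol at B3LYP-D3(BJ)/def2-SVP, 22.6 kcal/mol at M06-2X/6-311+G(d,p), 19.2 kcal/mol at M06-2X/6-31G(d), 21.5 kcal/mol at ωB97X-D/6-311+G(d,p) and 23.4 kcal/mol at ωB97M-V/def2-TZVP.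

I take the shifts one at a time. Set against B3LYP-D3(BJ)/def2-SVP, M06-2X/6-31G(d)//B3LYP-D3(BJ)/def2-SVP raises the barrier, counted from the separated molecules, by 2.7 kcal/mol, both in electronic energy in the gas phase.

Then comes the same functional with its other basis set. Set against B3LYP-D3(BJ)/def2-SVP, M06-2X/6-311+G(d,p)//B3LYP-D3(BJ)/def2-SVP raises the barrier, counted from the separated molecules, by 6.1 kcal/mol, both in electronic energy in the gas phase.

I note one more method. Set against B3LYP-D3(BJ)/def2-SVP, ωB97X-D/6-311+G(d,p)//B3LYP-D3(BJ)/def2-SVP raises the barrier, counted from the separated molecules, by 5.0 kcal/mol, both in electronic energy in the gas phase.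

Last comes the surrounding medium, with one solvent in one model. Going from the gas phase to a conductor-like polarizable continuum model of toluene at B3LYP-D3(BJ)/def2-SVP, in electronic energy, raises the barrier, counted from the separated molecules, by 1.3 kcal/mol.

A second solvent comes with two models. Going from the gas phase to a conductor-like polarizable continuum model of acetonitrile at B3LYP-D3(BJ)/def2-SVP, in electronic energy, raises the barrier, counted from the separated molecules, by 2.2 kcal/mol.

I turn to its other model. Going from the gas phase to the SMD (solvation model based on density) continuum model of acetonitrile at B3LYP-D3(BJ)/def2-SVP, in electronic energy, raises the barrier, counted from the separated molecules, by 1.2 kcal/mol.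

Where does the step lead?

The path carries a 12.6 kcal/mol reaction energy in electronic energy between the minima at the two ends of the path at B3LYP-D3(BJ)/def2-SVP in the gas phase.

The step has a 7.7 kcal/mol reaction energy in electronic energy between the minima at the two ends of the path at ωB97M-V/def2-TZVP//B3LYP-D3(BJ)/def2-SVP in the gas phase.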